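A: The forecaster thought at once of a four-centre exchange on seeing `C/[C:1]([CH:2]=O)=[C:7](\C)[CH2:9]O` go to `O=[CH:2][CH2:9]O` and `C[C:1]#[C:7]C`. Read the drawing with me. C1 carries a methyl group and the aldehyde carbon C2. C7 carries a methyl group and the hydroxymethyl carbon C9. C1 and C7 are joined by the double bond.

B: And the products?

A: In the small aldehyde C2 and C9 are bonded to each other, and in the alkyne C1 and C7 keep their methyl groups. C9-C2 forms, C9-C7 breaks, C1-C2 breaks. The reacting atoms C1, C7, C9 and C2 make up a ring of four atoms.

B: How did the forecaster get from that ring to an energy?

A: The forecaster reasoned that an exchange of sigma bonds in such an array, with neither a lone pair nor a charge to assist it, should be electronically disfavoured. It reasoned that the step would pay for poor orbital overlap and for two severed carbon-carbon bonds against one new sigma bond. The forecaster judged that the aldehyde group on C2 and the hydroxyl group on C9 could polarise the array somewhat, but that neither would bring the barrier down to an easy one. A very high barrier was expected.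

B: And the geometry?

A: The forecaster pictured both breaking bonds as stretched yet only partly severed, and it expected C9-C7 to be the more stretched of the two. The forecaster assumed that the new bond would still be long. From these two features the forecaster concluded that the transition state would be central.

B: Then to the calculation. Begin with the bonds, and with C9-C7.

A: The optimised reactant has C9-C7 measuring 1.52 Å at the reactant end of the path, and the saddle point has C9-C7 measuring 2.33 Å at the transition state. For this distance, the forecast of 2.15 Å for C9-C7 came out 0.18 Å too short.

B: Now the bond that holds the aldehyde carbon.

A: It starts with C1-C2 measuring 1.48 Å at the reactant end of the path. At the top of the path the structure shows C1-C2 measuring 1.58 Å at the transition state. The forecast of 2.05 Å for C1-C2 came out 0.47 Å too long.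

B: What about the new bond?

A: The computed geometry has C9-C2 measuring 1.89 Å, against C9-C2 measuring 1.52 Å at the product end of the path.

B: Lengths are one gauge. How far have the bonds come electronically?

A: A convention is needed here: by bond order is meant the Wiberg bond order in the IAO basis, by charge the IAO charge, at B3LYP-D3(BJ)/def2-SVP. In the saddle-point structure there is a C9-C7 bond order of 0.23 at the transition state, beside a C1-C2 bond order of 0.77. In terms of progress, C9-C7 has covered 77% of the way to its product bond order, and C1-C2 has covered 29% of the way to its product bond order.

B: And C9-C2, and the bond between C1 and C7?

A: For the new bond, C9-C2 has covered 57% of the way to its product bond order. The alkene carbons show a C7-C1 bond order of 2.01.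

B: Does the sequence along the path say the same of the two breaking bonds?

A: As for the sequence, along the path C9-C7 changes before C1-C2, and the path runs in one stage.

B: Where on the path does the saddle point then lie?

A: Averaged, the three forming and breaking bonds have made 54% of their change in bond order on average at the transition state. On its position, the blind forecast that the transition state would be central holds: this is a central transition state.

B: That leaves the energies. State the convention.

A: It is this: unless something else is named, an energy here is an electronic energy at ωB97M-V/def2-TZVP on geometries from B3LYP-D3(BJ)/def2-SVP in the gas phase, and a barrier is counted from the minimum at the reactant end of the path. Between the ends the calculation finds a 31.4 kcal/mol reaction energy in electronic energy between the minima at the two ends of the path at ωB97M-V/def2-TZVP//B3LYP-D3(BJ)/def2-SVP in the gas phase.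

B: How high is the climb?

A: The four-membered array costs a barrier in electronic energy above the minimum at the reactant end of the path at ωB97M-V/def2-TZVP//B3LYP-D3(BJ)/def2-SVP in the gas phase that comes to 98.9 kcal/mol. Set against that number, the blind forecast of 85.0 kcal/mol for the barrier in electronic energy above the minimum at the reactant end of the path at ωB97M-V/def2-TZVP//B3LYP-D3(BJ)/def2-SVP in the gas phase came out 13.9 kcal/mol too low.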